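The step reads `[Pd+:6](<-[P:5](C(C)(C)C)(c1ccccc1-c1ccccc1)C(C)(C)C)(<-[OH:4][B-:3]([c:1]1ccc(F)cc1)(O)O)[c:2]1nss/c1=N\c1ccc(OC(F)(F)F)cn1>>[Pd:6]([c:1]1ccc(F)cc1)(<-[OH:4][B:3](O)O)([c:2]1/c(=N/c2ncc(cc2)OC(F)(F)F)ssn1)<-[P:5](C(C)(C)C)(c1c(cccc1)-c1ccccc1)C(C)(C)C`. A neural network potential named OrbMol v2 gave the energies and structures. At one end of the drawing sits a para-fluorophenyl ring, attached through C1 to B3, which also carries two hydroxyl groups and the hydroxyl oxygen O4. Boron has four bonds here and a negative charge, and O4 gives both electrons to the positively charged Pd6. At the start C1 is bound to B3 and already reaches the fourth site on Pd6. The other end of the drawing is a pyridine ring with a trifluoromethoxy group, joined through an imine nitrogen to a five-membered ring of two sulfur atoms, one nitrogen and two carbons. The ring carbon C2 is the atom of this ring bonded to Pd6. P5 belongs to biphenylyl di-tert-butylphosphine. The step is a transmetalation from a bound boronate. On the far side of the arrow, both charges are gone, B3 holds its three oxygens, and O4 remains attached to Pd6. Which group leaves boron for palladium, how far does the C1-B3 bond stretch on the way, what happens to the bonds to P5 and O4, and how do the four atoms on Pd6 arrange themselves? The bond Pd6-C1 is completed, and C1-B3 is lost. Pd6-C1 passes from 2.35 Å through 2.13 Å in the transition state to 2.03 Å. C1-B3 is 1.65 Å in the form it leaves and 2.01 Å at the transition state, and the angle Pd6-C1-B3 passes from 85° in the form it leaves to 79° at the saddle point. The potential aims to copy ωB97M-V in def2-TZVPD. Pd6-O4 is 2.12 Å in the form it leaves and 2.15 Å in the transition state, and Pd6-P5 passes from 2.31 Å in the form it leaves to 2.38 Å at the saddle point and to 2.46 Å in the form it reaches. At the transition state the four atoms on Pd6 pair off, C1 across from P5 and O4 across from C2, and the angle C2-Pd6-O4 is 165° in the form it leaves, 164° at the saddle point and 164° in the form it reaches. The zero is the starting minimum, with gas-phase electronic energy. The step requires a climb of 11.3 kcal/mol to the saddle point. The barrier is that of one initial conformer. The end lies 7.4 kcal/mol below the start, leaving 18.7 kcal/mol for the reverse step. Only this step of the coupling was computed, starting from the bound boronate.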